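`N#Cc1cccc(C[N+:9]([B-:8](F)(F)[CH2:3][CH:6]=[CH2:4])=[CH2:1])c1`

The ring in which the bonds change runs through six atoms, C1, N9, B8, C3, C6 and C4, and the step is drawn as `N#Cc1cccc(C[N+:9]([B-:8](F)(F)[CH2:3][CH:6]=[CH2:4])=[CH2:1])c1>>N#Cc1cccc(C[N:9]([B:8](F)F)[CH2:1][CH2:4][CH:6]=[CH2:3])c1`. The step drawn here, read from left to right, is a transfer of the allyl group from boron to the imine carbon within the adduct of an allylborane with an imine, over a ring of six, giving an aminoborane.

In the reactant, B8 bears two fluorines and the allyl chain, attached through C3, and carries a formal negative charge. N9 carries a formal positive charge, bears the benzyl group with its cyano substituent and is double-bonded to C1. As drawn, C4-C1 forms and C3-B8 breaks. Along the allyl chain, C6-C3 rises to a double bond and C4-C6 drops to a single bond, and N9-C1 also drops to a single bond.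

Does an intermediate lie between the two ends, or is there one saddle point? How far has each bond come there, and what happens to the charges on the carbons involved? Charges are IAO charges and bond orders are Wiberg bond orders in the IAO basis, at B3LYP-D3(BJ)/def2-SVP.

The calculation places the ends of the path at C3-B8 at 1.63 Å at the reactant end of the path and C4-C1 at 1.54 Å at the product end of the path. The optimised saddle point, a boat, has C4-C1 at 2.12 Å and C3-B8 at 1.89 Å at the transition state, with a single imaginary frequency of 445i cm-1. Its two reacting bonds show a bond order of 0.44 for C4-C1 at the transition state and a bond order of 0.55 for C3-B8. In the same structure, B8-N9, drawn single at both ends, shows a bond order of 0.89 for B8-N9, and the imine link shows a bond order of 1.40 for N9-C1. C4-C1 stands at 44% of its change in bond order, and C3-B8 stands at 37% of its change in bond order. On average the two forming and breaking bonds stand at 40% of their change in bond order, and the saddle point is central. The path has a single stage, and along the path C4-C1 and C3-B8 change together.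

At the carbon receiving the new bond, the calculation sets a charge of -0.05 e on C1 at the reactant end of the path beside a charge of -0.10 e on C1 at the transition state. At the carbon leaving boron, the corresponding pair is a charge of -0.42 e on C3 at the reactant end of the path and a charge of -0.39 e on C3 at the transition state.

How high is the climb, and where does the step end? The level is ωB97M-V/def2-TZVP//B3LYP-D3(BJ)/def2-SVP in the gas phase, the energies are given in enthalpy and a barrier is counted from the reactant at its lowest located minimum, unless something else is named. The calculation gives a barrier of 15.1 kcal/mol at ωB97M-V/def2-TZVP//B3LYP-D3(BJ)/def2-SVP in the gas phase, in enthalpy, above the reactant at its lowest located minimum. The step ends with a reaction energy of -23.7 kcal/mol at ωB97M-V/def2-TZVP//B3LYP-D3(BJ)/def2-SVP in the gas phase, in enthalpy, between the reactant and the product, each at its lowest located minimum.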